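`COC(=O)[C:9]1=[C:1](c2ccccc2F)[N:4](C)[C:3](=[O:8])[C:10]1=[O:7]`

How does the barrier for losing carbon monoxide from this ring change when the group on C1 is a 2-fluorophenyl ring in place of an ethyl chain?

Let us read the drawn structures before any energy. The 2-fluorophenyl member is `COC(=O)[C:9]1=[C:1](c2ccccc2F)[N:4](C)[C:3](=[O:8])[C:10]1=[O:7]` and the ethyl member is `CC[C:1]1=[C:9](C(=O)OC)[C:10](=[O:7])[C:3](=[O:8])[N:4]1C`. Each is a five-membered ring with one nitrogen in it. Going round from C1, you meet N4, C3, C10 and C9. N4 carries a methyl group and C9 carries the ester group. C3 and C10 each carry a carbonyl oxygen, O8 and O7, and C1 carries the group that varies.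

The labelled reaction for the 2-fluorophenyl member is `COC(=O)[C:9]1=[C:1](c2ccccc2F)[N:4](C)[C:3](=[O:8])[C:10]1=[O:7]>>COC(=O)[C:9](/[C:1](c1ccccc1F)=[N:4]/C)=[C:10]=[O:7].[C-:3]#[O+:8]`. The ethyl member gives `CC/[C:1](=[N:4]\C)[C:9](=[C:10]=[O:7])C(=O)OC` by the same bond changes. Two bonds break, N4-C3 and C3-C10, and C3 departs with O8 as carbon monoxide. N4-C1 rises to a double bond, C9-C1 drops to a single bond, C10-C9 rises to a double bond, and C3-O8 rises to a triple bond.

Now place the change. No bond to C1 forms or breaks. Still, C1 is joined to N4, where N4-C3 breaks, and it is one end of both N4-C1 and C9-C1.

From these structures the forecaster reasoned that a group on C1 able to conjugate with the emerging imine and ketene system should stabilise the transition state more than the ring-locked reactant. It argued that the aryl ring could do this even when twisted by the ortho fluorine. It thought that the ethyl group would offer little of this kind. The forecaster expected the 2-fluorophenyl member to have the lower barrier, and it guessed that the ortho fluorine would keep the gap limited.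

What follows is electronic energy at ωB97M-V/def2-TZVP on geometries from B3LYP-D3(BJ)/def2-SVP in the gas phase wherever nothing else is named, with each barrier counted from the reactant at its lowest located minimum. The blind forecast that the 2-fluorophenyl member would have the lower barrier holds: the barrier in electronic energy above the reactant at its lowest located minimum at ωB97M-V/def2-TZVP//B3LYP-D3(BJ)/def2-SVP in the gas phase for the ethyl member, 45.8 kcal/mol, is higher than that for the 2-fluorophenyl member, 42.7 kcal/mol. On the size of the gap: the blind forecast of 2.0 kcal/mol for the gap by which the 2-fluorophenyl member would lie below the other, both barriers taken in electronic energy above the reactant at its lowest located minimum at ωB97M-V/def2-TZVP//B3LYP-D3(BJ)/def2-SVP in the gas phase, came out 1.1 kcal/mol too small, which counts as a hit. Across the pair, the barrier in electronic energy above the reactant at its lowest located minimum at ωB97M-V/def2-TZVP//B3LYP-D3(BJ)/def2-SVP in the gas phase of the ethyl member lies 3.1 kcal/mol above that of the 2-fluorophenyl member.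

Next, look at each transition state, taking the breaking bonds in turn. The bond to ask about is N4-C3, at the nitrogen joined to C1, with C3-C10 beside it. The 2-fluorophenyl member shows lengths of 2.10 Å for N4-C3 and 2.27 Å for C3-C10 at the transition state of the 2-fluorophenyl member. The ethyl member shows lengths of 2.08 Å for N4-C3 and 2.32 Å for C3-C10 at the transition state of the ethyl member. Taking C3-C10 on its own, C3-C10 at the transition state of the 2-fluorophenyl member, 2.27 Å, is shorter than that bond at the transition state of the ethyl member, 2.32 Å.

For the progress of these bonds we need a measure. Bond orders are Wiberg bond orders in the IAO basis, at B3LYP-D3(BJ)/def2-SVP. The two members are about the same in the N4-C3 distance, the share of its change in bond order that N4-C3 has made and the share of its change in bond order that C3-C10 has made, all at the transition state. Placed along the path, the transition state is late in both members.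

Where the step ends is the next question, and the reaction energy in electronic energy between the separate, relaxed molecules of the two sides at ωB97M-V/def2-TZVP//B3LYP-D3(BJ)/def2-SVP in the gas phase for the ethyl member, 31.8 kcal/mol, is higher than that for the 2-fluorophenyl member, 28.4 kcal/mol. A final look at the barriers, with energies from the geometry method: the barrier in electronic energy above the reactant at its lowest located minimum at B3LYP-D3(BJ)/def2-SVP in the gas phase for the 2-fluorophenyl member, 45.4 kcal/mol, is lower than that for the ethyl member, 48.4 kcal/mol.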